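Five atoms form the ring in which the bonds change at the saddle point of this step: `CCC/[C:9](C)=[S+:8]/[O-:4].CCOC(=O)[C:1]#[CH:2]>>CCC[C@:9]1(C)[S:8][O:4][CH:2]=[C:1]1C(=O)OCC`. The step drawn here, read from left to right, is a 1,3-dipolar cycloaddition of a sulfine (a thiocarbonyl oxide) to an alkyne.

Three of the five atoms, C9, S8 and O4, come from the first molecule, and the other two, C1 and C2, from the second. As drawn, C9 carries a methyl and a propyl group and is doubly bonded to S8, which bears the positive formal charge, while O4 bears the negative one. C1 carries the ester group, and C2 carries a hydrogen. Two new bonds must form: C9-C1 and O4-C2. In the product, which is neutral, C9-S8 drops to a single bond, and C1-C2, a triple bond in the reactant, stands as a double bond.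

The saddle point and the minima on both sides were optimised at B3LYP-D3(BJ)/def2-SVP, in the gas phase. Every other level here is a single point on those structures. How high is the barrier of this step at each level, and what energy does each assign to the whole reaction?

What follows is electronic energy at B3LYP-D3(BJ)/def2-SVP in the gas phase wherever nothing else is named, with each barrier counted from the separated molecules. On that footing the step has a 5.3 kcal/mol barrier in electronic energy above the separated molecules at B3LYP-D3(BJ)/def2-SVP in the gas phase. One single point yields a 15.6 kcal/mol barrier in electronic energy above the separated molecules at B3LYP/def2-SVP//B3LYP-D3(BJ)/def2-SVP in the gas phase. A second single point yields a 17.4 kcal/mol barrier in electronic energy above the separated molecules at M06-2X/def2-TZVP//B3LYP-D3(BJ)/def2-SVP in the gas phase.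

Now the whole reaction, from the two reactants to the ring product. The optimised structures give a reaction energy of -70.6 kcal/mol in electronic energy between the separate, relaxed molecules of the two sides at B3LYP-D3(BJ)/def2-SVP in the gas phase. The first single point yields a reaction energy of -61.9 kcal/mol in electronic energy between the separate, relaxed molecules of the two sides at B3LYP/def2-SVP//B3LYP-D3(BJ)/def2-SVP in the gas phase. The second yields a reaction energy of -57.0 kcal/mol in electronic energy between the separate, relaxed molecules of the two sides at M06-2X/def2-TZVP//B3LYP-D3(BJ)/def2-SVP in the gas phase.

What separates the barriers, level by level? The dispersion term comes up for the first pair. At B3LYP-D3(BJ)/def2-SVP, in electronic energy, the D3(BJ) dispersion term lowers the barrier, counted from the separated molecules, by 10.3 kcal/mol. The remaining pair differs in functional and basis set alike. Going from B3LYP-D3(BJ)/def2-SVP to M06-2X/def2-TZVP//B3LYP-D3(BJ)/def2-SVP, in electronic energy in the gas phase, raises the barrier, counted from the separated molecules, by 12.1 kcal/mol.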